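Start with the groups as drawn, `C/[C:6](=[CH:5]\O)[C@@H:9](C)[CH:8]=O>>C[C@:6]1([CH:8]=O)[C@H:5](O)[C@H:9]1C`: a hydroxyl group on C5 and an aldehyde group, C8, on C9. A class here gathers steps in which the same bonds change; in this step two carbon-carbon bonds form, a carbon-carbon bond breaks and a carbon-carbon double bond becomes a single bond; its fellow members are steps that start from one molecule, from a public data set, recomputed here. Of a structure only the changing bonds, and which of them have an atom in common, decide on membership; 10 non-hydrogen atoms is the largest member's size.

The reactant is an open chain: an enol whose double bond joins C5 to C6, with the aldehyde at the far end of the chain. C5 carries one hydrogen beside its hydroxyl group. C6 carries a methyl group and is bonded to C9. C9 carries one hydrogen and a methyl group and is a drawn stereocentre. C8 carries one hydrogen and a double bond to its oxygen. C9-C8 breaks and C6-C8 forms. C9-C5 forms, and C6-C5 drops to a single bond. The product is a cyclopropane, with a new three-membered carbon ring of C5, C6 and C9. C6 in that ring now bears the aldehyde group beside its methyl group, and C5, C6 and C9 are all drawn as stereocentres.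

In this class one molecule passes through the saddle point; level, geometries and harmonic frequencies: B3LYP-D3(BJ)/def2-SVP, gas phase; both barriers count from the minimum at the reactant end of the path. The energy that vibrations keep at absolute zero, the zero-point energy, differs between starting point and saddle point: that difference is added to the electronic barrier. -1.5 kcal/mol: that is the correction of this step, whose barrier is 69.4 kcal/mol in electronic energy and 67.9 kcal/mol with zero-point energy. 257 steps counted for the class: a median correction of -2.0 kcal/mol, four in five between -3.1 kcal/mol and -1.3 kcal/mol; this step's correction lies inside that range. With only the electronic barrier of a further step in hand: take off 2.0 kcal/mol, keep 1.1 kcal/mol as margin; at least four of five counted steps lay inside. Tried on this step: 69.4 kcal/mol with 2.0 kcal/mol taken off comes to 67.4 kcal/mol; the calculation gives 67.9 kcal/mol: 0.5 kcal/mol off, inside the margin.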